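In `C[N+:4](C)([O-:8])[CH2:6]/[CH:2]=[CH:9]/C1OCCO1>>C[N:4](C)[O:8][C@@H:9](C1OCCO1)[CH:2]=[CH2:6]`, one bond has to be made, C9-O8, and one has to be broken, C6-N4. On the left, N4 carries two methyl groups, a formal positive charge and O8, which bears a formal negative charge. C6 ties N4 to a three-carbon chain with its double bond between C2 and C9, and C9 carries a five-membered ring with two oxygen atoms. On the right, O8 stands on C9 and is still joined to N4, which keeps its two methyl groups, and both formal charges are gone. C9 is now a stereocentre and C6 a methylene end. C9-C2 drops to a single bond and C2-C6 rises to a double bond. As drawn, from left to right, this step is a [2,3]-Meisenheimer rearrangement of an allylic amine oxide.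

The saddle point and the minima on both sides were optimised at B3LYP-D3(BJ)/def2-SVP in the gas phase, and every other level in this account is a single point on those geometries. How high does the saddle point stand above the amine oxide? How far does that number differ from one level to another? And what energy separates the two ends of the step? The level is B3LYP-D3(BJ)/def2-SVP in the gas phase, the energies are given in electronic energy and a barrier is counted from the reactant at its lowest located minimum, unless something else is named.

The first single point shares its basis set with the optimisation. Here, set against B3LYP-D3(BJ)/def2-SVP, B3LYP/def2-SVP//B3LYP-D3(BJ)/def2-SVP moves the barrier, counted from the reactant at its lowest located minimum, by 0.5 kcal/mol: the two values count as about the same; both barriers are in electronic energy in the gas phase. The second single point brings another functional and another basis set. For this saddle point, set against B3LYP-D3(BJ)/def2-SVP, M06-2X/6-31G(d)//B3LYP-D3(BJ)/def2-SVP raises the barrier, counted from the reactant at its lowest located minimum, by 9.9 kcal/mol; both barriers are in electronic energy in the gas phase. The third single point again has a functional and a basis set of its own. Computed this way, set against B3LYP-D3(BJ)/def2-SVP, PBE0-D3(BJ)/def2-TZVP//B3LYP-D3(BJ)/def2-SVP raises the barrier, counted from the reactant at its lowest located minimum, by 6.5 kcal/mol; both barriers are in electronic energy in the gas phase.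

Now the barriers themselves, in the same order of levels, with the geometry's own level at the head. In the calculation, the barrier in electronic energy above the reactant at its lowest located minimum in the gas phase, always with the saddle point and the minima on both sides as optimised at B3LYP-D3(BJ)/def2-SVP, comes to 9.0 kcal/mol at B3LYP-D3(BJ)/def2-SVP, 9.5 kcal/mol at B3LYP/def2-SVP, 18.9 kcal/mol at M06-2X/6-31G(d) and 15.5 kcal/mol at PBE0-D3(BJ)/def2-TZVP.

The two ends of the step remain, the amine oxide and the product with its new carbon-oxygen bond. At the geometry's own level the calculation finds a -16.5 kcal/mol reaction energy at B3LYP-D3(BJ)/def2-SVP in the gas phase, in electronic energy, between the reactant and the product, each at its lowest located minimum. The first single point returns a -19.0 kcal/mol reaction energy at B3LYP/def2-SVP//B3LYP-D3(BJ)/def2-SVP in the gas phase, in electronic energy, between the reactant and the product, each at its lowest located minimum. Next comes a -16.0 kcal/mol reaction energy at M06-2X/6-31G(d)//B3LYP-D3(BJ)/def2-SVP in the gas phase, in electronic energy, between the reactant and the product, each at its lowest located minimum. The series ends with a -11.6 kcal/mol reaction energy at PBE0-D3(BJ)/def2-TZVP//B3LYP-D3(BJ)/def2-SVP in the gas phase, in electronic energy, between the reactant and the product, each at its lowest located minimum.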